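The diazo compound `CC(=O)[CH:9]=[N+:5]=[N-:8]` has an acetyl group and one hydrogen on C9, and C9 is bonded to N5, which is bonded to N8. The alkyne `C[Si](C)(C)OC[C:2]#[CH:3]` has a bare hydrogen on its end carbon C3, while its inner carbon C2 carries a methylene group bearing the trimethylsilyl ether. The step as drawn is `CC(=O)[CH:9]=[N+:5]=[N-:8].C[Si](C)(C)OC[C:2]#[CH:3]>>CC(=O)[C@@H:9]1[N:5]=[N:8][CH:3]=[C:2]1CO[Si](C)(C)C`.

As drawn, from left to right, this step is a 1,3-dipolar cycloaddition of a diazo compound to an alkyne.

In the product, C9-C2 and N8-C3 have formed. A five-membered ring has closed around both nitrogens, C2-C3 has dropped from a triple to a double bond, and C9 keeps its hydrogen and now has four single bonds.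

The forecaster reasoned that the acetyl group would make C9 a poorer nucleophile than the carbon of an unsubstituted diazoalkane. It argued that the alkyne should give no strong electronic push either. The forecaster concluded that the barrier would sit above that of the parent reaction. Turning two pi bonds into two single bonds should release plenty of energy. The forecaster thought that losing the conjugation of the acetyl group would take some of that back.

For the energies that follow, unless something else is named, barriers are counted from the separated molecules and given in electronic energy, in the gas phase, at ωB97M-V/def2-TZVP//B3LYP-D3(BJ)/def2-SVP. The calculation gives a barrier that comes to 16.7 kcal/mol in electronic energy above the separated molecules at ωB97M-V/def2-TZVP//B3LYP-D3(BJ)/def2-SVP in the gas phase. On the height of this climb, the blind forecast of 22.0 kcal/mol for the barrier in electronic energy above the separated molecules at ωB97M-V/def2-TZVP//B3LYP-D3(BJ)/def2-SVP in the gas phase proved 5.3 kcal/mol too high.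

Zero-point energy comes first, with a barrier that comes to 18.0 kcal/mol in electronic energy with zero-point energy above the separated molecules at ωB97M-V/def2-TZVP//B3LYP-D3(BJ)/def2-SVP in the gas phase.

The enthalpy of activation is the heat a mole of molecules must take up to reach the saddle point, with zero-point and thermal motion counted in. The step shows a barrier that comes to 17.4 kcal/mol in enthalpy above the separated molecules at ωB97M-V/def2-TZVP//B3LYP-D3(BJ)/def2-SVP in the gas phase. The barrier, counted from the separated molecules, moves by 0.7 kcal/mol when enthalpy takes the place of electronic energy at B3LYP-D3(BJ)/def2-SVP in the gas phase: the two values count as about the same.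

Free energy comes next, with a barrier that comes to 32.0 kcal/mol in free energy (harmonic, 1 atm) above the separated molecules at ωB97M-V/def2-TZVP//B3LYP-D3(BJ)/def2-SVP in the gas phase. The barrier, counted from the separated molecules, rises by 15.3 kcal/mol when free energy (harmonic, 1 atm) takes the place of electronic energy at B3LYP-D3(BJ)/def2-SVP in the gas phase. The Grimme treatment of the low modes gives a barrier that comes to 32.5 kcal/mol in free energy (low modes after Grimme, 1 atm) above the separated molecules at ωB97M-V/def2-TZVP//B3LYP-D3(BJ)/def2-SVP in the gas phase. The change of standard state leaves a barrier that comes to 30.1 kcal/mol in free energy (harmonic, 1 M) above the separated molecules at ωB97M-V/def2-TZVP//B3LYP-D3(BJ)/def2-SVP in the gas phase. With both changes in place, the step stands at a barrier that comes to 30.6 kcal/mol in free energy (low modes after Grimme, 1 M) above the separated molecules at ωB97M-V/def2-TZVP//B3LYP-D3(BJ)/def2-SVP in the gas phase.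

Now to where the step leads. The path ends with a reaction energy that comes to -44.6 kcal/mol in electronic energy between the minima at the two ends of the path at ωB97M-V/def2-TZVP//B3LYP-D3(BJ)/def2-SVP in the gas phase. The same minima show a reaction energy that comes to -41.4 kcal/mol in electronic energy between the minima at the two ends of the path at B3LYP-D3(BJ)/def2-SVP in the gas phase. The separated molecules give a reaction energy that comes to -52.1 kcal/mol in electronic energy between the separate, relaxed molecules of the two sides at ωB97M-V/def2-TZVP//B3LYP-D3(BJ)/def2-SVP in the gas phase. The blind forecast of -38.0 kcal/mol for the reaction energy in electronic energy between the separate, relaxed molecules of the two sides at ωB97M-V/def2-TZVP//B3LYP-D3(BJ)/def2-SVP in the gas phase proved 14.1 kcal/mol too high.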